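What did the forecaster have in hand? The two drawn structures, the list of bonds that change, and the question; no energy, no distance, no charge. The reactant `C[C:2]1(NN)[O:8][O:1]1` is a ring of three atoms, C2, O8 and O1, with a methyl group and a hydrazinyl group on C2. In the product `C/[C:2](NN)=[O+:8]\[O-:1]` the ring is open. C2-O1 breaks, while O8 stays bonded to both its neighbours. C2-O8 rises to a double bond. As drawn, O8 then bears a positive formal charge and O1 a negative one.

What has to be known to guess a barrier here? The forecaster reasoned that the closed ring should be the more stable isomer, since it keeps two full sigma bonds while the open form would carry separated charges. It reasoned that the opening should therefore be uphill, and that an uphill step should have its transition state on the product side. The forecaster argued that the lone pair on the nitrogen attached to C2 could delocalize toward that carbon, and that this should lower both the open isomer and the transition state leading to it. From that it expected a smaller barrier than a purely alkyl-substituted ring would have. For the geometry it expected C2-O1 to be stretched beyond its ring value yet short of the open separation.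

How does the path run? In the calculation, the path has a single stage, and the saddle point has a single imaginary frequency of 258i cm-1. How long is the breaking bond? The calculation gives a C2-O1 distance of 1.42 Å at the reactant end of the path and a C2-O1 distance of 2.07 Å at the transition state. What remains of it as a bond? A convention is needed here: the bond orders are of Wiberg's kind, in the IAO basis and the charges are IAO charges, at B3LYP-D3(BJ)/def2-SVP. The saddle point shows a C2-O1 bond order of 0.20 at the transition state and a C2-O8 bond order of 1.27. On the scale of the whole change, C2-O1 has covered 95% of the way to its product bond order. Where does the charge sit? The calculation puts a charge of -0.27 e on O1 at the reactant end of the path and a charge of 0.49 e on C2. At the saddle point it finds a charge of -0.51 e on O1 at the transition state and a charge of 0.46 e on C2.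

How high is the climb? Before any energy, the convention: energies are given in electronic energy at ωB97M-V/def2-TZVP//B3LYP-D3(BJ)/def2-SVP in the gas phase, unless something else is named, and a barrier is counted from the minimum at the reactant end of the path. The calculation gives a barrier of 25.7 kcal/mol in electronic energy above the minimum at the reactant end of the path at ωB97M-V/def2-TZVP//B3LYP-D3(BJ)/def2-SVP in the gas phase. How does that figure depend on the functional? On this one geometry the barrier in electronic energy above the minimum at the reactant end of the path in the gas phase comes to 24.5 kcal/mol at B3LYP-D3(BJ)/def2-SVP, 28.0 kcal/mol at M06-2X/def2-TZVP and 25.7 kcal/mol at ωB97M-V/def2-TZVP. And where does the open isomer lie? The calculation gives a reaction energy of 17.6 kcal/mol in electronic energy between the minima at the two ends of the path at ωB97M-V/def2-TZVP//B3LYP-D3(BJ)/def2-SVP in the gas phase.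

Now the guesses, one at a time. On the height: the blind forecast of 32.0 kcal/mol for the barrier in electronic energy above the minimum at the reactant end of the path at ωB97M-V/def2-TZVP//B3LYP-D3(BJ)/def2-SVP in the gas phase came out 6.3 kcal/mol too high. On the breaking bond: the blind forecast of 1.90 Å for C2-O1 at the transition state came out 0.17 Å too short. On the place of the saddle point along the path: the blind forecast that the transition state would be late holds: the transition state is late.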